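Which bonds change in `FC(F)c1cccc[n:7]1.C[C:1]1(C(F)(F)F)[O:2][O:5]1>>FC(F)c1cccc[n+:7]1[O-:2].C[C:1](C(F)(F)F)=[O:5]`, and how high is the barrier of this step?

As drawn, from left to right, this step is an oxidation of a pyridine at nitrogen to its N-oxide by a dioxirane.

Start with the bonds: N7-O2 has to form, and O2-O5 and O2-C1 have to break. O2 stands in all three of those bonds, and it is the atom to keep your eye on as you read the drawing.

Now look at the two molecules that carry these bonds. The pyridine `FC(F)c1cccc[n:7]1` is a six-membered ring of five carbons and one nitrogen, and that nitrogen is N7. One ring carbon next to N7 bears a difluoromethyl group, which is a carbon with two fluorines and one hydrogen on it. N7 itself bears no substituent and, as drawn, no charge.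

The dioxirane `C[C:1]1(C(F)(F)F)[O:2][O:5]1` is a three-membered ring of one carbon and two oxygens. Its carbon is C1, and its oxygens are O2 and O5, which are joined to each other and each joined to C1. C1 also bears a methyl group and a trifluoromethyl group, which gives it four single bonds.

On the right of the arrow, two things are new. In `[O-:2][n+:7]1ccccc1C(F)F`, N7 carries a formal positive charge, and O2, now bonded to N7 alone, carries a formal negative charge. In the ketone `C[C:1](=[O:5])C(F)(F)F`, the three-membered ring is gone and O5-C1 rises to a double bond.

Both barriers start from the separated molecules; B3LYP-D3(BJ)/def2-SVP is the level of geometries, harmonic frequencies and energies alike; the gases are ideal, 1 atm each, 298.15 K; in this class two molecules meet at the saddle point. The Gibbs free energy of activation is the electronic barrier plus the changes in zero-point energy and thermal enthalpy, plus the entropy term, which is minus the temperature times the change in entropy. The electronic barrier of this step, 2.7 kcal/mol, becomes 16.0 kcal/mol in free energy: the correction amounts to +13.3 kcal/mol. At the saddle point the two partners travel and tumble as one body; the free motion that is lost shows in the entropy term, +13.1 kcal/mol by itself. With 33 of the class's steps counted the median correction is +11.9 kcal/mol; four in five range from +9.9 kcal/mol to +12.5 kcal/mol; the step told here lies over that range. Expect a further step's barrier in free energy to be its electronic barrier plus 11.9 kcal/mol, with a margin of 2.0 kcal/mol, as in at least four of five counted steps of the class. The rule's answer for this step is 14.6 kcal/mol, the calculated barrier 16.0 kcal/mol; they part by 1.4 kcal/mol: inside the margin; the margin is the greater distance from the median to an end of the range, so a step past the end nearer the median may still fall inside it. B3LYP-D3(BJ)/def2-SVP puts this step's electronic barrier too low. On the same geometries ωB97M-V/def2-TZVP gives this step an electronic barrier of 15.3 kcal/mol, though it may overshoot there.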